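Start with what the forecaster could see, and what not. It had the structures, the bonds that change, the level and the medium. It had no number from the calculation. You have the same drawing in front of you now:

`O=[C:7]1[C@H:6]2[C@H](c3ccc(Br)cc3)C[C@H:3]([CH:8]=[CH:5]2)[O:4]1>>O=[C:7]=[O:4].Brc1ccc([C@@H]2C[CH:3]=[CH:8][CH:5]=[CH:6]2)cc1`

As drawn, from left to right, this step is a retro-Diels-Alder loss of carbon dioxide from the bicyclic adduct of a 2-pyrone and an alkene.

Read the drawing with me. C7 carries the carbonyl oxygen, and it is bonded to C6 and to O4. O4 is bonded in turn to C3. Between C5 and C8 you see a double bond, and the bromophenyl group stands on the saturated carbon next to C6. Now go across the arrow. Which bonds are gone? C6-C7 breaks and C3-O4 breaks. The atoms C7 and O4 leave with the carbonyl oxygen as carbon dioxide, and O4-C7 rises to a double bond. In the remaining ring, C6-C5 rises to a double bond, C8-C3 rises to a double bond, and C5-C8 drops to a single bond.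

What can you reason from that alone? Take the forecaster's path through it. How high should the climb be? The forecaster reasoned that the release of a stable small molecule should make the step favourable. It expected a barrier of the size that the thermal loss of carbon dioxide from bridged lactones should need. How long should the two breaking bonds be at the saddle point? The forecaster argued that C6-C7 should be the longer of the two, since C7 would have to straighten toward linear carbon dioxide. The forecaster reasoned that C3-O4 should stay a bit shorter, since a carbon-oxygen single bond would start out shorter than a carbon-carbon bond. And what should the saddle point look like? The forecaster pictured both bonds stretched and the new double bonds partly formed, and it concluded that the transition state should lie centrally between reactant and product.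

Now turn to the calculation, and begin with the carbon-carbon bond. The optimised structures have C6-C7 at 1.53 Å at the reactant end of the path and C6-C7 at 1.78 Å at the transition state. The forecast of 2.25 Å for C6-C7 is 0.47 Å longer than the calculated value.

What about the carbon-oxygen bond? Here the path has C3-O4 at 1.45 Å at the reactant end of the path and C3-O4 at 2.20 Å at the transition state. The forecast of 2.05 Å for C3-O4 is 0.15 Å shorter than the calculated value and counts as a hit. But the guess that C6-C7 would be the longer of the two at the saddle point does not hold: C3-O4 is the longer.

Lengths are one measure, and you can also ask how much of each bond is still there. For this question, the charges are IAO charges and the bond orders are of Wiberg's kind, in the IAO basis, at B3LYP-D3(BJ)/def2-SVP. The saddle point carries a bond order of 0.60 for C6-C7 at the transition state and a bond order of 0.26 for C3-O4. C6-C7 stands at 36% of its change in bond order, and C3-O4 stands at 71% of its change in bond order. Along the path C6-C7 lags behind C3-O4.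

What has happened in the ring by then? Its three changing bonds show a bond order of 1.27 for C6-C5 at the transition state, a bond order of 1.44 for C8-C3 and a bond order of 1.44 for C5-C8. The leaving unit has a bond order of 1.51 for O4-C7. Look at its oxygen too, which has a charge of -0.34 e on O4 at the reactant end of the path and a charge of -0.45 e on O4 at the transition state.

Now put the two breaking bonds side by side. The two breaking bonds have made 54% of their change in bond order on average, with a synchronicity of 0.68 at the transition state. The path runs in one stage. The blind forecast that the transition state would be central holds: the saddle point is central.

That leaves the energy, so how high is the saddle point? One convention comes in here: barriers are counted from the reactant at its lowest located minimum; unless something else is named they are given in free energy (low modes after Grimme, 1 atm), in the gas phase, at ωB97M-V/def2-TZVP//B3LYP-D3(BJ)/def2-SVP. Over the whole step, the calculation has a reaction energy in free energy (low modes after Grimme, 1 atm) between the separate, relaxed molecules of the two sides at ωB97M-V/def2-TZVP//B3LYP-D3(BJ)/def2-SVP in the gas phase that comes to -17.6 kcal/mol. Next, put a continuum around the molecule. Going from the gas phase to a conductor-like polarizable continuum model of acetonitrile at B3LYP-D3(BJ)/def2-SVP, in electronic energy, lowers the barrier, counted from the reactant at its lowest located minimum, by 2.2 kcal/mol. Going from the gas phase to a conductor-like polarizable continuum model of toluene at B3LYP-D3(BJ)/def2-SVP, in electronic energy, lowers the barrier, counted from the reactant at its lowest located minimum, by 1.1 kcal/mol.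

Now for the height itself, across the methods you have met in this case. The barrier in free energy (low modes after Grimme, 1 atm) above the reactant at its lowest located minimum in the gas phase, always with the saddle point and the minima on both sides as optimised at B3LYP-D3(BJ)/def2-SVP, comes to 28.4 kcal/mol at B3LYP-D3(BJ)/def2-SVP, 28.1 kcal/mol at B3LYP/6-31G(d), 27.8 kcal/mol at B3LYP-D3(BJ)/6-31G(d), 33.7 kcal/mol at PBE0-D3(BJ)/def2-SVP and 35.2 kcal/mol at ωB97M-V/def2-TZVP. The blind forecast of 32.0 kcal/mol for the barrier in free energy (low modes after Grimme, 1 atm) above the reactant at its lowest located minimum at ωB97M-V/def2-TZVP//B3LYP-D3(BJ)/def2-SVP in the gas phase lies 3.2 kcal/mol under the calculated value.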